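Look with me at `C[SiH:6](C)[C@H:4]1[CH:2]=[CH:1][CH:8]=[C:3]1c1cc(F)cc(F)c1`. The ring has five carbons. The dimethylsilyl group sits on C4, the one ring carbon that carries no double bond. C4 has two ring neighbours: C2, which bears a hydrogen, and C3, which bears the difluorophenyl group. Where can the silicon go? You have two choices, one for each neighbour.

Take path 1 first. Here the Si6-C2 bond forms and Si6-C4 breaks, which gives `C[SiH:6](C)[C@H:2]1[CH:1]=[CH:8][C:3](c2cc(F)cc(F)c2)=[CH:4]1`, with the silicon on C2 and the aryl group still on C3. C4-C3 rises to a double bond and C1-C8 rises to a double bond, while C2-C1 drops to a single bond and C8-C3 drops to a single bond.

On path 2 the Si6-C3 bond forms and Si6-C4 breaks, which gives `C[SiH:6](C)[C:3]1(c2cc(F)cc(F)c2)[CH:4]=[CH:2][CH:1]=[CH:8]1`, where silicon and aryl group share C3. C4-C2 rises to a double bond and C8-C1 rises to a double bond, while C3-C8 drops to a single bond and C1-C2 drops to a single bond.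

What would you expect from the drawings alone? The forecaster reasoned that path 1 would set the silicon over a carbon bearing a hydrogen. It reasoned that the aryl ring would stay on a trigonal carbon, conjugated with the diene. The forecaster reasoned that the silicon methyls would press against the aryl ortho positions on path 2. The forecaster argued that the quaternary carbon of path 2 would pull the aryl group out of conjugation. The forecaster expected that path 1 would have the lower barrier. It also guessed a size for the penalty of reaching the aryl-bearing carbon.

Now for the energies: the level is ωB97M-V/def2-TZVP//B3LYP-D3(BJ)/def2-SVP in the gas phase and the energies are given in electronic energy, unless something else is named; a barrier is counted from the reactant at its lowest located minimum. The blind forecast that path 1 would have the lower barrier holds: the barrier in electronic energy above the reactant at its lowest located minimum at ωB97M-V/def2-TZVP//B3LYP-D3(BJ)/def2-SVP in the gas phase on path 2, 14.8 kcal/mol, is higher than that on path 1, 13.6 kcal/mol. On the size of the gap, the blind forecast of 3.5 kcal/mol for the gap by which path 1 would lie below the other, both barriers taken in electronic energy above the reactant at its lowest located minimum at ωB97M-V/def2-TZVP//B3LYP-D3(BJ)/def2-SVP in the gas phase, came out 2.3 kcal/mol too large. Path 1 is favoured over path 2, of the paths computed: the barrier in electronic energy above the reactant at its lowest located minimum at ωB97M-V/def2-TZVP//B3LYP-D3(BJ)/def2-SVP in the gas phase of path 2 lies 1.2 kcal/mol above that of path 1.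

What do the two transition states look like? Bond orders are Wiberg bond orders in the IAO basis, at B3LYP-D3(BJ)/def2-SVP. Follow path 1 to its saddle point, where Si6-C2 at the transition state of path 1, 2.18 Å, and Si6-C4, 2.19 Å, are about the same. How far has the new bond come? Si6-C2 has made 49% of its change in bond order at the transition state of path 1, and Si6-C4 and Si6-C2 are about equally far along at the transition state of path 1.

Now do the same for path 2, where Si6-C3 at the transition state of path 2, 2.22 Å, and Si6-C4, 2.21 Å, are about the same. And the new bond there? Si6-C3 has made 51% of its change in bond order at the transition state of path 2, and Si6-C4 and Si6-C3 are about equally far along at the transition state of path 2. Where do the two saddle points stand along their paths? The transition state is central in both paths. What do they share in the bond that breaks? The two paths are about the same in the Si6-C4 distance and the share of its change in bond order that Si6-C4 has made, all at the transition state.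

On the drawn structures, the difference lies in the carbon that receives the silicon: C2 with its hydrogen, or C3 with its aryl group. What about the two products? The reaction energy in electronic energy between the separate, relaxed molecules of the two sides at ωB97M-V/def2-TZVP//B3LYP-D3(BJ)/def2-SVP in the gas phase on path 1, 1.1 kcal/mol, is lower than that on path 2, 5.0 kcal/mol. One more pair of barriers remains for you to compare: the barrier in electronic energy above the reactant at its lowest located minimum at B3LYP-D3(BJ)/def2-SVP in the gas phase on path 2, 17.1 kcal/mol, is higher than that on path 1, 15.6 kcal/mol.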